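`CC(C)(C)O[C:2]#[C:9][CH2:3][O:8][CH:4]=[CH2:6]`

C6-C2 has to be made and O8-C3 has to be broken, and both bonds can be read off the labelled reaction `CC(C)(C)O[C:2]#[C:9][CH2:3][O:8][CH:4]=[CH2:6]>>CC(C)(C)O[C:2]([CH2:6][CH:4]=[O:8])=[C:9]=[CH2:3]`. As drawn, from left to right, this step is a propargyl Claisen-type [3,3]-sigmatropic rearrangement to an allene.

The reactant `[CH2:6]=[CH:4][O:8][CH2:3][C:9]#[C:2]OC(C)(C)C` is an open chain with two ether oxygens. One of them joins a tert-butyl group to C2, an alkyne carbon, and this tert-butoxy group stays on C2 in the product. C2 is triply bonded to C9, which carries no hydrogen and is joined to the methylene carbon C3. C3 is bonded to O8, the second ether oxygen, and O8 carries a vinyl group made up of C4, which bears one hydrogen, and the methylene end C6.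

Read along the chain, the six atoms C2, C9, C3, O8, C4 and C6 lie in sequence, with C2 and C6 at its two ends. The new bond C6-C2 therefore joins the ends of this chain, and the bond that breaks, O8-C3, lies at its middle. At the saddle point these reacting atoms form a ring of six atoms. Four further bonds change their order as drawn: C4-O8 rises to a double bond, C3-C9 rises to a double bond, C6-C4 drops to a single bond, and C9-C2 drops from a triple to a double bond.

The product `[CH2:3]=[C:9]=[C:2]([CH2:6][CH:4]=[O:8])OC(C)(C)C` is again an open chain. New in it are the allene, with C9 doubly bonded to both C2 and C3, and the aldehyde at C4, which keeps its one hydrogen and now bears the double bond to O8. C6, still a methylene carbon, links C2 to C4.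

Electronic energies in the gas phase, barriers from the reactant at its lowest located minimum; both levels on geometries from B3LYP-D3(BJ)/def2-SVP. -1.0 kcal/mol: by so much this step's barrier moves from B3LYP-D3(BJ)/def2-SVP, 26.1 kcal/mol, to B3LYP-D3(BJ)/def2-TZVP, 25.1 kcal/mol. Over 112 steps of the class, computed alike, that change has a median of -1.1 kcal/mol; its middle eight tenths run from -1.8 kcal/mol to +0.3 kcal/mol: this step lies inside that span. In eight of ten or more of these steps the class's median, added to the barrier at B3LYP-D3(BJ)/def2-SVP, gave the barrier at B3LYP-D3(BJ)/def2-TZVP to within 1.4 kcal/mol: on a next step of the class computed alike allow for that much. On this step itself 26.1 kcal/mol with the median added gives 25.0 kcal/mol, 0.1 kcal/mol from the 25.1 kcal/mol at B3LYP-D3(BJ)/def2-TZVP: within that allowance.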